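What sits on and next to the reacting atoms? In the azimine `CC(=O)[N-:2]/[N+:6](C)=[N:8]/C`, N2 bears an acetyl group and a formal negative charge, N6 bears a methyl group and a formal positive charge, and N8 bears a methyl group. In the alkene `C1CC1[CH:4]=[CH2:1]`, C4 bears a cyclopropyl group and one hydrogen, and C1 is a methylene end with two hydrogens. The product is `CC(=O)[N:2]1[N:6](C)[N:8](C)[CH2:1][C@@H:4]1C1CC1`.

As drawn, from left to right, this step is a 1,3-dipolar cycloaddition of an azimine to an alkene.

Which bonds change? Two bonds form: N8-C1 joins one end of the nitrogen chain to the methylene end, and N2-C4 joins the other end to the carbon bearing the cyclopropyl group. N8-N6 drops to a single bond, and C1-C4 drops to a single bond.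

What does the product contain? It has a five-membered ring of three nitrogens and two carbons, in the order N2, N6, N8, C1, C4. It carries no formal charge on N2 or N6, and C4 is drawn as a stereocentre.

Every barrier is taken from the separated molecules; the structures are the gas-phase ones throughout, and a solvent model is laid on them in single-point calculations; every barrier here is an electronic energy at B3LYP-D3(BJ)/def2-SVP. This step has a barrier of 8.6 kcal/mol in a conductor-like polarizable continuum model of acetonitrile and one of 8.3 kcal/mol in the SMD (solvation model based on density) continuum model of acetonitrile: a change of -0.3 kcal/mol. Looking at all 224 counted steps of this class, this change of model moves the barrier by -0.7 kcal/mol in the median; -1.2 kcal/mol to -0.3 kcal/mol covers eight of ten steps; this step belongs to those counted and lies at the upper edge of that span. As for a further step of this class, the barrier in the conductor-like model of acetonitrile less 0.7 kcal/mol serves as the estimate of the one in the SMD model of acetonitrile, the margin being 0.5 kcal/mol, the farthest that the span runs from its median; the margin is on the shift alone, not on how true either model is; more than half of the median shift is margin here (0.5 kcal/mol of 0.7 kcal/mol): the direction carries to a further step, the size much less so. With this step's own numbers the rule reads 8.6 kcal/mol less 0.7 kcal/mol, or 7.9 kcal/mol; the barrier computed in the SMD model of acetonitrile is 8.3 kcal/mol, so that 0.4 kcal/mol lies between the two, inside the margin; the barrier in the conductor-like model of acetonitrile, left as it is, lies 0.3 kcal/mol from the value computed in the SMD model of acetonitrile: nearer than the rule's estimate. On the same geometries the more reliable ωB97M-V/def2-TZVP puts this step's gas-phase barrier 7.4 kcal/mol higher than B3LYP-D3(BJ)/def2-SVP does.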